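As drawn, the two reactants are `[H]/N=[CH:5]/[O:4]C` and `[H]/N=[CH:8]/N`. In the former, C5 carries an imine nitrogen, one hydrogen and the methoxy oxygen O4. In the latter, C8 carries an imine nitrogen, an amino group and the hydrogen H8. The products are `C[OH:4]` and `[H]/N=[C:8](N)/[CH:5]=N/[H]`. Setting the two sides beside each other gives four changes. C5-C8 forms and O4-H8 forms, whereas C8-H8 breaks and C5-O4 breaks. The reacting atoms form a ring of four atoms at the transition state, and no further molecule is drawn that might take part.

What would one expect from these structures alone? The forecaster reasoned that an exchange in so small a ring between closed-shell neutral molecules should be very costly. It reasoned that H8 is not acidic, which should add to the cost. The forecaster argued that the nitrogens next to C8 could stabilise carbene-like character there as the hydrogen departs, and that C5 could take on cationic character as the methoxy group loosens. In the forecaster's view this support on both partners should place the barrier toward the bottom of the range it assumed for such exchanges. On the geometry, the forecaster thought that O4 needs the proton to become a good leaving group. It reasoned that C8 would gain a lone pair for C5 only once H8 has largely left. The forecaster therefore expected C8-H8 to be strongly stretched and C5-C8 to be a long contact, with the cleavage of C8-H8 expected to be further along than the formation of C5-C8.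

The RGD1 data set reports no path followed from this saddle point at a DFT level; it assigned the saddle point to this reaction with a trained classifier. The saddle point and the energies are the set's: electronic energies at B3LYP-D3/TZVP in the gas phase, each side as the set optimised it, each molecule on its own. Ours, at B3LYP-D3(BJ)/def2-SVP on the set's geometries, are the bond orders (Wiberg, IAO basis) and the IAO charges.

The optimised saddle point has lengths of 2.09 Å for C5-C8 and 1.09 Å for O4-H8 and 1.59 Å for C8-H8 and 1.60 Å for C5-O4 at the transition state. For the carbon-carbon contact, the forecast of 2.00 Å for C5-C8 was 0.09 Å too short, which counts as a hit. The forecast of 1.45 Å for C8-H8 was 0.14 Å too short, which counts as a hit.

How far has each bond come? The bond orders say that C8-H8 has made 73% of its change in bond order, and O4-H8 has made 61% of its change in bond order. On the two bonds at C5: C5-C8 has made 37% of its change in bond order, and C5-O4 has made 39% of its change in bond order. Comparing the hydrogen's old bond with the new carbon-carbon bond, the forecast that C8-H8 would be further along than C5-C8 at the transition state holds: C8-H8 is further along than C5-C8 at the transition state; by the shares of their change, 73% for C8-H8 and 37% for C5-C8. Across the ring, the four forming and breaking bonds have made 53% of their change in bond order on average, and this is a central transition state.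

How high does this saddle point stand? The calculation finds a barrier above the separate reactants that comes to 76.4 kcal/mol. Against that value, the blind forecast of 72.0 kcal/mol for the barrier was 4.4 kcal/mol too low. The two sides are separated by a 2.7 kcal/mol reaction energy. The back reaction faces a 73.7 kcal/mol reverse barrier above the separate products.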